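`[H]/N=[C:6]1\C[CH:5]=[N:8][NH:1][CH2:3]1`

Two bonds carry this step as drawn: C6-C5 forms and C3-C6 breaks. The reactant `[H]/N=[C:6]1\C[CH:5]=[N:8][NH:1][CH2:3]1` is a six-membered ring in which C6, the carbon of the exocyclic imine, is joined to the methylene carbon C3, and C3 in turn to N1. On the other side of C6 an unlabelled methylene group leads to C5, which is double-bonded to N8. Once C6 is joined to C5, these two carbons and the methylene group between them make up a three-membered ring. Once C3 is released from C6, it remains attached to N1 alone. The product `[H]/N=[C:6]1\C[C@@H:5]1/[N:8]=[NH+:1]\[CH2-:3]` is drawn with a positive formal charge on N1 and a negative one on C3, with N8 now double-bonded to N1 and single-bonded to C5. C5 becomes a stereocentre in the same step. The whole change reads `[H]/N=[C:6]1\C[CH:5]=[N:8][NH:1][CH2:3]1>>[H]/N=[C:6]1\C[C@@H:5]1/[N:8]=[NH+:1]\[CH2-:3]`.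

The saddle point and the minima on either side of it were optimised at B3LYP-D3(BJ)/def2-SVP, and every other level treated below is a single point on those structures. What does it cost to trade a six-membered ring for a three-membered one with separated formal charges? How does the answer depend on the level at which the energy is evaluated?

A convention is needed at this point: what follows is electronic energy at B3LYP-D3(BJ)/def2-SVP in the gas phase wherever nothing else is named, with each barrier counted from the minimum at the reactant end of the path. For the geometry's own level the result is a barrier of 80.5 kcal/mol in electronic energy above the minimum at the reactant end of the path at B3LYP-D3(BJ)/def2-SVP in the gas phase. For the remaining levels, on the geometries optimised at B3LYP-D3(BJ)/def2-SVP, the saddle point's and those of the minima on both sides, the barrier in electronic energy above the minimum at the reactant end of the path in the gas phase comes to 80.5 kcal/mol at B3LYP-D3(BJ)/def2-SVP, 80.5 kcal/mol at B3LYP/def2-SVP, 82.9 kcal/mol at M06-2X/def2-TZVP and 85.3 kcal/mol at ωB97M-V/def2-TZVP.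

The energy of the product minimum is a separate matter. The geometry's own level yields a reaction energy in electronic energy between the minima at the two ends of the path at B3LYP-D3(BJ)/def2-SVP in the gas phase that comes to 64.9 kcal/mol. Next stands a reaction energy in electronic energy between the minima at the two ends of the path at B3LYP/def2-SVP//B3LYP-D3(BJ)/def2-SVP in the gas phase that comes to 64.2 kcal/mol. The third level has a reaction energy in electronic energy between the minima at the two ends of the path at M06-2X/def2-TZVP//B3LYP-D3(BJ)/def2-SVP in the gas phase that comes to 65.6 kcal/mol. The fourth has a reaction energy in electronic energy between the minima at the two ends of the path at ωB97M-V/def2-TZVP//B3LYP-D3(BJ)/def2-SVP in the gas phase that comes to 69.0 kcal/mol.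

There remain the shifts of the barrier against the geometry's own level, taken in the same order. To begin, going from B3LYP-D3(BJ)/def2-SVP to B3LYP/def2-SVP//B3LYP-D3(BJ)/def2-SVP, in electronic energy in the gas phase, moves the barrier, counted from the minimum at the reactant end of the path, by 0.0 kcal/mol, which counts as about the same. Next, going from B3LYP-D3(BJ)/def2-SVP to M06-2X/def2-TZVP//B3LYP-D3(BJ)/def2-SVP, in electronic energy in the gas phase, raises the barrier, counted from the minimum at the reactant end of the path, by 2.4 kcal/mol. Finally, going from B3LYP-D3(BJ)/def2-SVP to ωB97M-V/def2-TZVP//B3LYP-D3(BJ)/def2-SVP, in electronic energy in the gas phase, raises the barrier, counted from the minimum at the reactant end of the path, by 4.8 kcal/mol.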